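`[CH2:8]=[CH2:5].C[C:6](=[O:4])[O:1][OH:7]>>[CH2:8]1[CH2:5][O:7]1.C[C:6]([OH:4])=[O:1]`

`N#CC[CH:5]=[CH2:8].C[C:6](=[O:4])[O:1][OH:7]>>N#CC[C@@H:5]1[CH2:8][O:7]1.C[C:6]([OH:4])=[O:1]`

The two reactions shown share their class: either one, taken from left to right as drawn, is an epoxidation of an alkene by a peracid (the Prilezhaev reaction).

The hydrogen member and the cyanomethyl member share one peracid on the left-hand side, peracetic acid, and one acid on the right-hand side, acetic acid. Beside the peracid, each left-hand side holds an alkene with the double bond C8-C5. In the peracid, O4 is the carbonyl oxygen on C6, O1 is bonded to C6 and to O7, and H7 sits on O7. Each right-hand side holds an epoxide, a three-membered ring of C8, C5 and O7, and in the acid the former H7 sits on O4. The right-hand side has three bonds that the left-hand side lacks: C8-O7 and C5-O7, which close the ring, and H7-O4. Two bonds are gone: O7-H7 and O7-O1. C8-C5 and C6-O4 each drop to a single bond, and O1-C6 rises to a double bond. The one group that is changed stands on C5: a hydrogen atom in the hydrogen member, a cyanomethyl group in the cyanomethyl member. On the left-hand side it sits on an alkene carbon whose bonds change, and on the right-hand side on the same atom, now a member of the ring.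

Reactants and products keep the structures optimised at B3LYP-D3(BJ)/def2-SVP, at whichever level their energy is computed; lower means more negative or less positive, and a lower member is named only where the two differ by more than 1.0 kcal/mol; either member's reaction energy is a difference between the separate, relaxed molecules of the two sides: right-hand side less left-hand side; the reaction energies compared are electronic ones, for the gas phase. The reaction energies at B3LYP-D3(BJ)/def2-SVP are -46.1 kcal/mol (the hydrogen member) and -47.4 kcal/mol (the cyanomethyl member), so that the cyanomethyl member lies 1.3 kcal/mol lower. Taken at B3LYP-D3(BJ)/def2-TZVP, the reaction energy is -44.2 kcal/mol in the hydrogen member's case and -45.0 kcal/mol in the cyanomethyl member's; with a difference of 0.8 kcal/mol no lower member is named. The difference, the cyanomethyl member's reaction energy less the hydrogen member's, is what a formal exchange would cost or give: the cyanomethyl member's reaction forwards together with the hydrogen member's backwards. Putting B3LYP-D3(BJ)/def2-TZVP in place of B3LYP-D3(BJ)/def2-SVP shifts the hydrogen member's reaction energy by +1.9 kcal/mol and the cyanomethyl member's by +2.4 kcal/mol; the difference between the two changes by 0.5 kcal/mol, from -1.3 kcal/mol to -0.8 kcal/mol. In this class, where 570 pairs of 412 reactions are counted, by size, reaction energies shift by 2.9 kcal/mol in the median and differences change by 0.2 kcal/mol; eight in ten differences change by no more than 0.5 kcal/mol; 314 pairs can be ranked at B3LYP-D3(BJ)/def2-SVP, and at B3LYP-D3(BJ)/def2-TZVP the ranking is unchanged in 302, reversed in none and lost, as too close, in 12; this pair was itself counted. For one more pair from the class, no correction is applied: the difference at B3LYP-D3(BJ)/def2-SVP is taken over at B3LYP-D3(BJ)/def2-TZVP, and eight times out of ten that misses by 0.5 kcal/mol or less; the ranking is kept in 302 of 314 ranked pairs; one reaction energy alone shifts by 2.9 kcal/mol in the median, at least double the 0.2 kcal/mol of a difference; what is measured is the change of level, not the error of either level. This pair: a change of 0.5 kcal/mol in the difference, within the 0.5 kcal/mol that covers eight pairs in ten; the cyanomethyl member lies lower at B3LYP-D3(BJ)/def2-SVP, while at B3LYP-D3(BJ)/def2-TZVP no lower member can be named.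

How often such an estimate holds was counted on some computed cases of the class; for further cases it may hold less often.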